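What sits on and next to the reacting atoms in `C[Se@:9](=[O:5])[CH2:2]/[CH:8]=[CH:4]/C1OCCO1>>C[Se:9][O:5][C@@H:4](C1OCCO1)[CH:8]=[CH2:2]`? Se9 carries a methyl group, the oxygen O5 and the methylene carbon C2. C2 is bonded to C8, C8 is double-bonded to C4, and C4 bears the dioxolane ring.

The step drawn here, read from left to right, is a [2,3]-sigmatropic rearrangement of an allylic sulfoxide or selenoxide (the Mislow-Evans type).

Which bonds have to change? C4-O5 forms, C2-Se9 breaks, C8-C2 rises to a double bond, C4-C8 drops to a single bond and Se9-O5 drops to a single bond. These changes run through a ring of five atoms at the transition state: Se9, O5, C4, C8 and C2.

What could one say from the drawing alone? The forecaster reasoned that a strongly polarised oxygen on selenium and an easily broken carbon-selenium bond would let the rearrangement go easily. The acetal on C4 should add a little to the barrier through induction and its size. The forecaster reasoned that the strong new carbon-oxygen bond would drive the step downhill at the expense of the weak carbon-selenium bond. It also expected the terminal alkene of the product to cost only slightly against the internal one.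

A sceptic first asks what a quoted barrier even refers to. Unless something else is named, barriers are counted from the reactant at its lowest located minimum and given in electronic energy, in the gas phase, at ωB97M-V/def2-TZVP//B3LYP-D3(BJ)/def2-SVP.

How high, then, is the bare climb? It comes out as a barrier of 18.0 kcal/mol above the reactant at its lowest located minimum, in electronic energy at ωB97M-V/def2-TZVP//B3LYP-D3(BJ)/def2-SVP in the gas phase. The blind forecast of 13.0 kcal/mol for the barrier in electronic energy above the reactant at its lowest located minimum at ωB97M-V/def2-TZVP//B3LYP-D3(BJ)/def2-SVP in the gas phase lies 5.0 kcal/mol under the calculated value.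

Does that number survive a change in the kind of energy? Zero-point energy brings a barrier of 17.1 kcal/mol above the reactant at its lowest located minimum, in electronic energy with zero-point energy at ωB97M-V/def2-TZVP//B3LYP-D3(BJ)/def2-SVP in the gas phase. Enthalpy comes next, with a barrier of 16.9 kcal/mol above the reactant at its lowest located minimum, in enthalpy at ωB97M-V/def2-TZVP//B3LYP-D3(BJ)/def2-SVP in the gas phase. Free energy then shows a barrier of 17.3 kcal/mol above the reactant at its lowest located minimum, in free energy (harmonic, 1 atm) at ωB97M-V/def2-TZVP//B3LYP-D3(BJ)/def2-SVP in the gas phase. Measured against the bare value at the geometry level, going from electronic energy to free energy (harmonic, 1 atm) at B3LYP-D3(BJ)/def2-SVP in the gas phase moves the barrier, counted from the reactant at its lowest located minimum, by 0.7 kcal/mol: the two values count as about the same.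

What about the soft vibrations, whose harmonic treatment one may distrust? The treatment of low modes after Grimme gives each vibration an entropy between that of a harmonic oscillator and that of a free rotor, closer to the rotor the softer the vibration, and it leaves zero-point energy and enthalpy harmonic. With it the climb stands at a barrier of 17.1 kcal/mol above the reactant at its lowest located minimum, in free energy (low modes after Grimme, 1 atm) at ωB97M-V/def2-TZVP//B3LYP-D3(BJ)/def2-SVP in the gas phase.

Does the standard state matter? Under the other standard state stand a barrier of 17.3 kcal/mol above the reactant at its lowest located minimum, in free energy (harmonic, 1 M) at ωB97M-V/def2-TZVP//B3LYP-D3(BJ)/def2-SVP in the gas phase and a barrier of 17.1 kcal/mol above the reactant at its lowest located minimum, in free energy (low modes after Grimme, 1 M) at ωB97M-V/def2-TZVP//B3LYP-D3(BJ)/def2-SVP in the gas phase.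

One question remains about the zero. Is the end of the path a different starting point? Counted from there, the calculation has a barrier of 18.0 kcal/mol above the minimum at the reactant end of the path, in electronic energy at ωB97M-V/def2-TZVP//B3LYP-D3(BJ)/def2-SVP in the gas phase.

Where does the step lead? The geometry level arrives at a -17.2 kcal/mol reaction energy between the minima at the two ends of the path, in electronic energy at B3LYP-D3(BJ)/def2-SVP in the gas phase. The step then comes to a -14.4 kcal/mol reaction energy between the minima at the two ends of the path, in electronic energy at ωB97M-V/def2-TZVP//B3LYP-D3(BJ)/def2-SVP in the gas phase. The same pair also shows a -14.4 kcal/mol reaction energy between the reactant and the product, each at its lowest located minimum, in electronic energy at ωB97M-V/def2-TZVP//B3LYP-D3(BJ)/def2-SVP in the gas phase. The blind forecast of -16.0 kcal/mol for the reaction energy in electronic energy between the reactant and the product, each at its lowest located minimum at ωB97M-V/def2-TZVP//B3LYP-D3(BJ)/def2-SVP in the gas phase lies 1.6 kcal/mol under the calculated value and counts as a hit.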